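`CC(C)(C)[C:6](=[O:8])[N-:9][N+:5]#[C:7]c1ccc(Cl)cc1`

One position varies in this series, the group on C7, and nine groups are tried there: 4-chlorophenyl, 3-fluorophenyl, 3,5-difluorophenyl, 3-chlorophenyl, 4-bromophenyl, 4-cyanophenyl, 2-chlorophenyl, 4-fluorophenyl and 3-cyanophenyl. What do all nine have in common? The 4-chlorophenyl member, drawn with its reacting atoms labelled, serves for the rest: `CC(C)(C)[C:6](=[O:8])[N-:9][N+:5]#[C:7]c1ccc(Cl)cc1>>CC(C)(C)[c:6]1[o:8][c:7](-c2ccc(Cl)cc2)[n:5][n:9]1`.

Start at C6 of the reactant. It bears a carbon with three methyl groups, a double bond to O8 and a single bond to N9. N9 carries the negative formal charge and is bonded to N5. N5 carries the positive formal charge and is triple-bonded to C7, and C7 holds the substituted phenyl ring. The chain thus runs O8, C6, N9, N5, C7, and one bond forms as drawn, C7-O8, joining its two ends. As drawn, none breaks. The product `CC(C)(C)[c:6]1[n:9][n:5][c:7](-c2ccc(Cl)cc2)[o:8]1` holds a ring of five atoms. In that ring N9-C6 gains double-bond character, N5-C7 drops from a triple to a double bond and C6-O8 drops to a single bond. All nine members make this same change.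

Where, then, does the difference between them sit? Every group is a phenyl ring joined through one of its carbons directly to C7, a reacting atom. What changes is the substituent on that ring and its place. Four members carry it on the ring carbon across from the one bonded to C7: the 4-chlorophenyl, 4-bromophenyl, 4-cyanophenyl and 4-fluorophenyl members. Three carry it with one ring carbon between it and the carbon bonded to C7: the 3-fluorophenyl, 3-chlorophenyl and 3-cyanophenyl members. The 3,5-difluorophenyl member `CC(C)(C)[C:6](=[O:8])[N-:9][N+:5]#[C:7]c1cc(F)cc(F)c1` has fluorine at both places of that kind. In the 2-chlorophenyl member `CC(C)(C)[C:6](=[O:8])[N-:9][N+:5]#[C:7]c1ccccc1Cl` the chlorine stands directly next to the carbon bonded to C7. Chlorine thus appears at all three kinds of place, fluorine and the cyano group at two of them, bromine at one.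

How high is the barrier to closing the ring, and how does it vary over these places? For the energies, here the level is ωB97M-V/def2-TZVP//B3LYP-D3(BJ)/def2-SVP in the gas phase, energies are told in electronic energy and a barrier is measured from the reactant at its lowest located minimum, save where something else is named. Set side by side, in rising order of the barrier in electronic energy above the reactant at its lowest located minimum at ωB97M-V/def2-TZVP//B3LYP-D3(BJ)/def2-SVP in the gas phase: the 3,5-difluorophenyl member, 4.6 kcal/mol, and the 3-cyanophenyl member, 4.6 kcal/mol, and the 4-cyanophenyl member, 4.6 kcal/mol, and the 4-bromophenyl member, 4.8 kcal/mol, and the 4-chlorophenyl member, 4.8 kcal/mol, and the 3-chlorophenyl member, 4.9 kcal/mol, and the 3-fluorophenyl member, 4.9 kcal/mol, and the 4-fluorophenyl member, 4.9 kcal/mol, and the 2-chlorophenyl member, 5.2 kcal/mol, about the same. Over the nine, the calculation finds a range of 0.6 kcal/mol between the lowest and the highest value of the barrier in electronic energy above the reactant at its lowest located minimum at ωB97M-V/def2-TZVP//B3LYP-D3(BJ)/def2-SVP in the gas phase in the series.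

What other quantity changes from member to member? Take the energy of the whole step, and take chlorine, which can be followed round the ring. With the chlorine next to the carbon bonded to C7, the step comes out with a reaction energy of -39.7 kcal/mol in electronic energy between the reactant and the product, each at its lowest located minimum at ωB97M-V/def2-TZVP//B3LYP-D3(BJ)/def2-SVP in the gas phase for the 2-chlorophenyl member. One ring carbon along, there is a reaction energy of -43.2 kcal/mol in electronic energy between the reactant and the product, each at its lowest located minimum at ωB97M-V/def2-TZVP//B3LYP-D3(BJ)/def2-SVP in the gas phase for the 3-chlorophenyl member. Across the ring stands a reaction energy of -42.9 kcal/mol in electronic energy between the reactant and the product, each at its lowest located minimum at ωB97M-V/def2-TZVP//B3LYP-D3(BJ)/def2-SVP in the gas phase for the 4-chlorophenyl member. The cyano group offers a second pair of places. Across the ring it has a reaction energy of -43.8 kcal/mol in electronic energy between the reactant and the product, each at its lowest located minimum at ωB97M-V/def2-TZVP//B3LYP-D3(BJ)/def2-SVP in the gas phase for the 4-cyanophenyl member. With one ring carbon in between, the step has a reaction energy of -44.1 kcal/mol in electronic energy between the reactant and the product, each at its lowest located minimum at ωB97M-V/def2-TZVP//B3LYP-D3(BJ)/def2-SVP in the gas phase for the 3-cyanophenyl member.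

How far has the new bond come when the top of the barrier is reached? Here charges are IAO charges and bond orders are Wiberg bond orders in the IAO basis, at B3LYP-D3(BJ)/def2-SVP. Over the whole series, the transition state is early in all nine members. Back to the chlorine next to the carbon bonded to C7: C7-O8 has made 18% of its change in bond order at the transition state of the 2-chlorophenyl member. For the chlorine across the ring, C7-O8 has made 16% of its change in bond order at the transition state of the 4-chlorophenyl member. With two fluorines on the ring, C7-O8 has made 15% of its change in bond order at the transition state of the 3,5-difluorophenyl member.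

What charges do the two atoms of the new bond carry at that point? The member with two fluorines has C7 with a charge of 0.18 e facing O8 with a charge of -0.47 e. The member with the cyano group across the ring has C7 with a charge of 0.17 e at the transition state of the 4-cyanophenyl member facing O8 with a charge of -0.45 e.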